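Problem. An aminocarbene, drawn in its charge-separated form, meets the terminal methyl group of an ethyl(methyl)amine: `C[C-:8]=[NH2+:5].CNC[CH3:3]>>CNC[CH2:3][CH:8](C)[NH2:5]`. What follows is electronic energy at B3LYP-D3/TZVP in the gas phase wherever nothing else is named, with each barrier counted from the separate reactants, each as the data set optimised it on its own. The saddle point and the energies, at B3LYP-D3/TZVP, come from the RGD1 data set, which assigned the saddle point to this reaction with a trained classifier and reports no path followed from it at a DFT level; ours, on the data set's geometries, are the bond orders and charges, at B3LYP-D3(BJ)/def2-SVP. How high is the barrier, and which of the two new bonds to the carbene carbon, C8-H3 or C8-C3, is further along at the transition state?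

Solution. The structures are read before any number. In the reactant `C[C-:8]=[NH2+:5]`, C8 carries a methyl group, a formal negative charge and a double bond to the positively charged N5; it has only two neighbours. In the reactant `CNC[CH3:3]`, C3 is the methyl carbon of the ethyl group, and H3 is one of its hydrogens. In the product `CNC[CH2:3][CH:8](C)[NH2:5]`, C8 has four neighbours: its methyl group, N5, C3 and the former H3. Two bonds are therefore new, C8-H3 forms and C8-C3 forms, while C3-H3 breaks. N5 stands in the product as a neutral amino group. The three reacting atoms C8, C3 and H3 make up a ring of three atoms at the transition state, so the step is an insertion of C8 into the bond between C3 and H3.

What do the three distances of that ring look like? The geometry of the saddle point shows 1.18 Å for C8-H3 and 2.42 Å for C8-C3 and 1.53 Å for C3-H3 at the transition state.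

How do the bonds stand in terms of bond order? For what these quantities mean: the bond orders are of Wiberg's kind, in the IAO basis and the charges are IAO charges, at B3LYP-D3(BJ)/def2-SVP on the data set's geometries. The calculation gives a bond order of 0.67 for C8-H3 at the transition state, a bond order of 0.48 for C8-C3 and a bond order of 0.27 for C3-H3. For the link to nitrogen it gives a bond order of 1.36 for C8-N5.

How far has each of the two new bonds come, set against its own change between reactant and product? On the bond to hydrogen, C8-H3 has made 71% of its change in bond order; on the bond between the carbons, C8-C3 has made 49% of its change in bond order. The question of the problem is thereby answered: at the transition state, C8-H3 is further along than C8-C3. For the bond that is given up, C3-H3 has made 72% of its change in bond order at the transition state.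

Where does the saddle point lie as a whole? Across the ring, the three forming and breaking bonds have made 64% of their change in bond order on average, and the saddle point is late.

How is the charge spread over the ring? The calculation gives a charge of -0.41 e on C3 at the transition state, a charge of 0.17 e on H3 and a charge of -0.07 e on C8.

How high is the climb? The calculation gives a barrier of 26.9 kcal/mol in electronic energy at B3LYP-D3/TZVP in the gas phase (above the separate reactants, each as the data set optimised it on its own). What does the insertion yield in energy? The calculation gives a reaction energy in electronic energy at B3LYP-D3/TZVP in the gas phase (between the molecules of the two sides, each as the data set optimised it on its own) that comes to -47.9 kcal/mol. For the way back it gives a reverse barrier of 74.8 kcal/mol in electronic energy at B3LYP-D3/TZVP in the gas phase (above the product as the data set optimised it on its own).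

The answer: a barrier of 26.9 kcal/mol in electronic energy at B3LYP-D3/TZVP in the gas phase (above the separate reactants, each as the data set optimised it on its own); C8-H3 further along than C8-C3 at the transition state.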